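`C[CH:5]=[N+:8]=[N-:6].C[C:7](C(=O)C(F)(F)F)=[CH2:2]`

Start with the ring of five atoms in which the bonds change, C5, N8, N6, C2 and C7, and read it from the drawn step: `C[CH:5]=[N+:8]=[N-:6].C[C:7](C(=O)C(F)(F)F)=[CH2:2]>>C[C@H:5]1[N:8]=[N:6][CH2:2][C@:7]1(C)C(=O)C(F)(F)F`. As drawn, from left to right, this step is a 1,3-dipolar cycloaddition of a diazo compound to an alkene.

What do you have on the left? One molecule is `C[CH:5]=[N+:8]=[N-:6]`, the diazo compound: a chain of C5, N8 and N6, with the formal positive charge on N8 and the formal negative charge on N6. C5 is the carbon end of that chain, and it carries a methyl group and one hydrogen. The other molecule is `[CH2:2]=[C:7](C)C(=O)C(F)(F)F`, the alkene, with its double bond between C7 and C2. C2 is a methylene end. C7 carries a methyl group and a carbonyl group, and the carbonyl carbon bears a trifluoromethyl group. And on the right? You find one molecule, `C[C@H:5]1[N:8]=[N:6][CH2:2][C@:7]1(C)C(=O)C(F)(F)F`, a five-membered ring with its two nitrogens side by side and double-bonded to each other, and with no formal charges. Which bonds are new? There are two: C5-C7 forms, and N6-C2 forms. Which double bonds are lost? C7-C2 drops to a single bond, and C5-N8 drops to a single bond. The drawing gives C5 and C7 each a fixed configuration in the product.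

The class is one in which two molecules become one; for both reaction energies the reactant side's energy is taken off the product side's: a difference between the separate, relaxed molecules of the two sides; the geometries, the harmonic frequencies and the energies all come from one level, B3LYP-D3(BJ)/def2-SVP in the gas phase. For this step the calculation gives a reaction energy of -31.0 kcal/mol in electronic energy and of -25.9 kcal/mol with zero-point energy: its correction is +5.1 kcal/mol. Zero-point energy is what vibrations hold even at absolute zero; where two molecules join, part of their translation and rotation turns into new vibrations, which add to the product side's zero-point energy. Across all classes, over 22,029 computed steps in which two molecules become one (none larger than 28 non-hydrogen atoms), the median of the corrections is +4.5 kcal/mol and four in five fall between +3.4 kcal/mol and +5.6 kcal/mol; for a similar step of a class not counted here: add 4.5 kcal/mol to its electronic reaction energy; margin 1.1 kcal/mol. That margin comes from the classes counted, most of them cycloadditions, and holds less often outside them. Set apart as this class, 719 counted steps show a median correction of +4.9 kcal/mol, with +4.1 kcal/mol to +5.6 kcal/mol for four in five; this step lies inside that range. On a further step of the class the estimate of the reaction energy with zero-point energy is its electronic reaction energy plus 4.9 kcal/mol, give or take 0.8 kcal/mol, as far as that range reaches from the median; the margins told here describe the correction's spread, not the reaction energy's accuracy. This step by the coarser rule: -26.5 kcal/mol, against -25.9 kcal/mol from the calculation, a gap of 0.6 kcal/mol, inside that rule's margin of 1.1 kcal/mol. By the class's rule the estimate is -31.0 kcal/mol plus 4.9 kcal/mol, or -26.1 kcal/mol: a gap of 0.2 kcal/mol to the computed -25.9 kcal/mol, inside that rule's margin of 0.8 kcal/mol; the nearer estimate is the class's.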